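The two partners are `C[C:6]#[CH:8]` and `N#[C:5][CH:7](O)[CH2:4]N`. In the alkyne, C6 bears the methyl group and C8 is the terminal carbon with its own hydrogen. In the second partner, C7 carries the hydroxyl group and the cyano group, whose carbon is C5. Its neighbour C4 carries the amino group and the hydrogen H4. The products are `C[C:6]([C:5]#N)=[CH2:8]` and `N/[CH:4]=[CH:7]\O`. Reading one side against the other shows what has to happen. The cyano carbon leaves C7 and ends up on C6, so C5-C7 breaks and C6-C5 forms. The hydrogen leaves C4 and ends up on C8, so H4-C4 breaks and C8-H4 forms. The bond C7-C4 rises to a double bond, which leaves an enamine that also bears the hydroxyl group. The triple bond C6-C8 drops to a double bond. The six atoms C6, C8, H4, C4, C7 and C5 close a ring of six at the transition state, and a cyano group and a hydrogen pass from one carbon pair to the other within it.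

Three questions are open. Where on the path does the transition state lie? How high is it? Do the four bonds that form and break change as a set, or does one of them keep its own timing?

Two conventions are needed for what comes next. For the energies, unless something else is named, an energy here is an electronic energy at B3LYP-D3(BJ)/def2-SVP in the gas phase, and a barrier is counted from the complex of the two partners. For the bonds, by bond order is meant the Wiberg bond order in the IAO basis.

The path is followed from the reactant end. The things to look at are the distance between the cyano carbon and C6, the distance between H4 and C8, and the state of the two bonds that hold these groups in the donor molecule. In the calculation, 25% into the stretch of the path in which the bonds change, the electronic energy at B3LYP-D3(BJ)/def2-SVP in the gas phase stands at 48.2 kcal/mol above the complex of the two partners; C8-H4 is 1.64 Å long (bond order 0.15), C6-C5 is 1.93 Å long (0.37), H4-C4 is 1.14 Å long (0.79), C5-C7 is 1.54 Å long (0.93).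

The next matter is the position of the top. According to the computed path, the transition state lies at 37% of the stretch of the path in which the bonds change. Its height is a barrier of 52.2 kcal/mol in electronic energy above the complex of the two partners at B3LYP-D3(BJ)/def2-SVP in the gas phase. A single-point energy on the same geometry yields a barrier of 63.7 kcal/mol in electronic energy above the complex of the two partners at ωB97M-V/def2-TZVP//B3LYP-D3(BJ)/def2-SVP in the gas phase.

Now the question of timing. The bond that ties the cyano carbon to its old partner is the one to set against the others. For the hydrogen's new bond, along the path C8-H4 changes before C5-C7. For the cyano carbon's new bond, along the path C6-C5 changes before C5-C7. For the hydrogen's old bond, along the path C5-C7 lags behind H4-C4.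

What remains is the product end of the stretch. There the interest lies in the separation between C5 and C7, and in the energy that is still left above the starting complex. Close to the end, 98% into the stretch of the path in which the bonds change, the electronic energy at B3LYP-D3(BJ)/def2-SVP in the gas phase stands at 4.2 kcal/mol above the complex of the two partners; C8-H4 is 1.08 Å long (bond order 0.94), C6-C5 is 1.45 Å long (1.05), H4-C4 is 2.21 Å long (0.01), C5-C7 is 2.11 Å long (0.20).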